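Drawn as `Fc1ccc([C:1]#[N+:4][CH2-:6])cc1.C[N:3]=[CH2:9]>>C[N:3]1[CH2:6][N:4]=[C:1](c2ccc(F)cc2)[CH2:9]1`, the step carries a phenyl ring on C1, with fluorine para to the point of attachment, a methyl group on N3, and only hydrogens on C6 and C9. As drawn, from left to right, this step is a 1,3-dipolar cycloaddition of a nitrile ylide to an imine. The nitrile ylide `[CH2-:6][N+:4]#[C:1]c1ccc(F)cc1` offers a chain of three reacting atoms, C1, N4 and C6. C1 is triply bonded to N4 and bears the aryl ring, whose ipso carbon is bonded directly to it. N4 carries a formal positive charge and has no substituent of its own, its two neighbours being C1 and C6. C6 is a methylene end with a formal negative charge. The fluorine stands on the aryl ring, para to the bond to C1, and is attached to no reacting atom. The imine `[CH2:9]=[N:3]C` offers two reacting atoms, C9 and N3, joined by a double bond. C9 is a methylene end with two hydrogens, and N3 bears the methyl group and no hydrogen.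

Two bonds form between the partners. C1-C9 joins the aryl-bearing carbon of the ylide to the methylene carbon of the imine. C6-N3 joins the methylene end of the ylide to the imine nitrogen. C9-N3 drops to a single bond. C6-N4 is drawn as a single bond on both sides of the arrow. No atom leaves either partner, and every atom of the two reactants is found in the one product, `C[N:3]1[CH2:6][N:4]=[C:1](c2ccc(F)cc2)[CH2:9]1`. That product is a five-membered ring, and going round it one meets N3, C6, N4, C1 and C9. Its two nitrogens are separated on one side by C6 alone, and on the other by C1 and C9. N4 is now doubly bonded to C1, which still bears the aryl ring, and N3 still bears the methyl group. C6 and C9 are both ring methylene groups, each bonded to N3. The formal charges of the ylide are absent from the drawn product.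

At B3LYP-D3(BJ)/def2-SVP in the gas phase: electronic energies, counted from the complex of the two partners; a bond's progress is the share made of its change in Wiberg bond order between the path's two ends. This step's barrier is 9.1 kcal/mol and its reaction energy -58.1 kcal/mol. The saddle point has C1-C9 at 2.33 Å (bond order 0.29) and C6-N3 at 2.37 Å (bond order 0.23). There the two forming bonds have come 26% of their way on the mean; in its class, 31 steps computed alike, the median is 26% and eight of ten lie between 25% and 27%: this step lies at that median. These steps split at their median reaction energy, -57.1 kcal/mol: the more downhill half has its saddle points at a median of 26%, the other half at 27%: within a point of each other: in this class the two halves do not part; this step is of the more downhill half. From class to class: of the 154 classes computed alike, the third whose median reaction energies are the most downhill (-108.0 kcal/mol to -35.0 kcal/mol) has its classes' saddle points at a median of 26%, the middle third 39%, the third at the uphill end (-10.0 kcal/mol to +38.3 kcal/mol) 51%; this step's class, at -57.1 kcal/mol, is of the first third; for related steps textbooks know this direction, the more downhill the earlier the saddle point, as the Hammond postulate. A next step of this step's class has one point to allow for around the class's median: eight of ten or more of its steps keep within that.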